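What is the barrier for `CC(=O)/[CH:2]=[N+:3](\C)[CH2-:5].COC(=O)[CH:1]=[CH2:7]>>COC(=O)[C@@H:1]1[C@H:2](C(C)=O)[N:3](C)[CH2:5][CH2:7]1`, and what does its transition state look like?

At first sight the forecaster thought that a step which makes new bonds and breaks none should release a great deal of energy, and that its transition state should therefore come early. Keep that thought in mind while we read the structures properly.

The step drawn here, read from left to right, is a 1,3-dipolar cycloaddition of an azomethine ylide to an alkene.

Partner A is `[CH2-:5]/[N+:3](C)=[CH:2]/C(C)=O`, which bears C2, N3 and C5, and partner B is `[CH2:7]=[CH:1]C(=O)OC`, which bears C1 and C7.

Look at partner A to begin with. N3 carries a methyl group and a formal positive charge, and a double bond joins it to C2, which bears the acetyl group. C5 is a bare methylene carbon with the formal negative charge. In partner B, C1 carries the ester group and is doubly bonded to C7, a terminal methylene carbon. Two bonds form, C2-C1 and C5-C7, while C1-C7 and C2-N3 each drop to a single bond. The product is a five-membered ring with one nitrogen in it.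

Now, how long should those two new bonds be at the transition state? The forecaster reasoned that the acetyl group on C2 would pull electron density out of that end of partner A. It concluded that C5 should be the more nucleophilic end. It judged that C7 would be the electrophilic end of partner B. The forecaster expected C5-C7 to be the shorter forming bond at the transition state. It expected C2-C1 to stay long, since that bond joins two carbons that each carry a carbonyl substituent.

And how high should the barrier be? The forecaster thought both partners reactive, and it judged the intrinsic barrier to be low. It expected the acetyl group on C2 to stabilise partner A by delocalization and to add some cost to that low barrier.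

With those expectations on the table, let us turn to the calculation. Unless something else is named, barriers are counted from the separated molecules and given in electronic energy, in the gas phase, at ωB97M-V/def2-TZVP//B3LYP-D3(BJ)/def2-SVP. The calculation finds a 4.9 kcal/mol barrier at ωB97M-V/def2-TZVP//B3LYP-D3(BJ)/def2-SVP in the gas phase, in electronic energy, above the complex of the two partners. Next stands a -4.9 kcal/mol barrier at ωB97M-V/def2-TZVP//B3LYP-D3(BJ)/def2-SVP in the gas phase, in electronic energy, above the separated molecules, and the blind forecast of 8.0 kcal/mol for the barrier in electronic energy above the separated molecules at ωB97M-V/def2-TZVP//B3LYP-D3(BJ)/def2-SVP in the gas phase was 12.9 kcal/mol too high.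

Counted from the separated molecules this barrier is negative: the two first bind to a complex 9.8 kcal/mol below them, and the saddle point still lies below where they started.

Turn now to the geometry of that saddle point. It has C5-C7 measuring 2.24 Å at the transition state; the forecast of 2.15 Å for C5-C7 was 0.09 Å too short, which counts as a hit. On the side of the acetyl group, the optimised structure has C2-C1 measuring 2.63 Å. The forecast of 2.50 Å for C2-C1 was 0.13 Å too short, which counts as a hit. For scale, the ring closes with C5-C7 measuring 1.55 Å at the product end of the path and C2-C1 measuring 1.60 Å.

What did it cost to reach that geometry? The electronic distortion energy of partner B at B3LYP-D3(BJ)/def2-SVP in the gas phase, 4.7 kcal/mol, is smaller than that of partner A, 7.2 kcal/mol. The distorted partners then meet with an electronic interaction energy of -22.5 kcal/mol between the two distorted partners at the transition state at B3LYP-D3(BJ)/def2-SVP in the gas phase.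

Next, the electrons. Among the frontier orbitals, the gap from the HOMO of partner B to the LUMO of partner A at B3LYP-D3(BJ)/def2-SVP, 6.1 eV, is larger than the gap from the HOMO of partner A to the LUMO of partner B at B3LYP-D3(BJ)/def2-SVP, 3.8 eV. Charges are IAO charges and bond orders are Wiberg bond orders in the IAO basis, at B3LYP-D3(BJ)/def2-SVP. Between the partners, partner A has given up 0.17 e of charge at the transition state, and partner B has taken up 0.17 e of charge at the transition state.

The forming bonds now get a second measure: the transition state has C5-C7 with a bond order of 0.34 at the transition state and C2-C1 with a bond order of 0.17. The bonds already present in the partners stand at C1-C7 with a bond order of 1.57 and C5-N3 with a bond order of 1.36.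

How far has the change gone, then? C5-C7 has made 32% of its change in bond order, and C2-C1 has made 15% of its change in bond order. On average the two forming bonds stand at 23% of their change in bond order. The path has a single stage, and the blind forecast that the transition state would be early holds: the transition state is early.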